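`C/[N:3]=[C:1](\C)[O:7][C:8](=O)c1ccc(Br)cc1`

C1 carries a methyl group and stands double-bonded to N3, which carries a methyl group of its own. C1 also holds O7 by a single bond, and O7 is bonded to C8, the carbonyl carbon of a para-bromobenzoyl group. The bromine stands on the aryl ring, at the end opposite C8. Neither side of the reaction carries a formal charge. As drawn, the step is `C/[N:3]=[C:1](\C)[O:7][C:8](=O)c1ccc(Br)cc1>>C[N:3]([C:1](C)=[O:7])[C:8](=O)c1ccc(Br)cc1`.

Which bonds have to change? C8 is bonded to O7 on the left of the arrow and to N3 on the right. N3-C8 forms and O7-C8 breaks. C1-O7 rises to a double bond, and C1-N3 drops to a single bond. The carbonyl group at C8 stays as it is, and each methyl group keeps its partner.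

What path does the acyl group take? N3 and C8 stand at the two ends of the chain N3, C1, O7, C8. The para-bromobenzoyl group passes from one heteroatom of that chain to the other, and C1 stays bonded to both O7 and N3 on either side of the arrow.

Which way does N3 face in the drawn reactant? The methyl on N3 and the methyl on C1 stand on the same side of the double bond. O7 therefore stands on the side opposite the methyl on N3. The lone pair of N3 lies on the same side as O7.

What does the product look like? N3 now holds three carbons: its methyl group, C1 and C8. C1 and C8 are both carbonyl carbons, which makes the product an imide with an acetyl group and a para-bromobenzoyl group on one nitrogen. Every atom of the reactant is still there in the product.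

How high is the saddle point between these two structures?

No structure was relaxed in a solvent: each number there rests on single points at the gas-phase geometries and is set against the gas phase; energies are electronic, at B3LYP-D3(BJ)/def2-SVP, the barrier counted from the minimum at the reactant end of the path; 0.5 kcal/mol or less counts as about the same.

The calculation finds, for this acyl transfer, a barrier of 18.2 kcal/mol in the gas phase.

For acetonitrile, the conductor-like model lowers the barrier by 1.5 kcal/mol; SMD lowers it by 1.6 kcal/mol.

For toluene, the conductor-like model lowers the barrier by 0.8 kcal/mol; SMD lowers it by 1.4 kcal/mol.

Acetonitrile leaves the barrier 0.7 kcal/mol below where toluene leaves it, both in the conductor-like model.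

The charges are IAO charges.

The labelled atoms are C1, the carbon bearing the methyl group, N3, the nitrogen bearing the other methyl group, O7, the oxygen between C1 and C8, and C8, the carbonyl carbon of the para-bromobenzoyl group; at them N3-C8 forms, O7-C8 breaks, C1-O7 rises to a double bond and C1-N3 drops to a single bond.

At the transition state the labelled atoms bear about as much charge, signs aside, as at the reactant end of the path.

Of every 100 steps computed alike whose labelled atoms bear about as much charge, signs aside, at the transition state, acetonitrile in the conductor-like model lowers the barrier in 46, leaves it about the same in 36 and raises it in 18: this step is one of the 46 with the lower barrier; in SMD acetonitrile lowers this step's barrier.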